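Seeing the structures, one would look first at the two bridging nitrogen atoms of the bicycle. The step as drawn runs `C[C@:5]12[C@@H](C(F)(F)F)[C@H](C=O)[C@H:6]([CH:4]=[N:7]1)[N:8]=[N:2]2>>C[C:5]1=[N:7][CH:4]=[CH:6][C@@H](C=O)[C@@H]1C(F)(F)F.[N:8]#[N:2]`. As drawn, from left to right, this step is a retro-Diels-Alder loss of dinitrogen from the bicyclic adduct of an azine and an alkene. Three bridges of two atoms each join the bridgeheads C5 and C6 in the reactant: N2 and N8, then N7 and C4, then a saturated pair of carbons. That saturated pair bears the trifluoromethyl group on the carbon next to C5 and the formyl group on the carbon next to C6. C5 carries the methyl group and is bonded to N2 and N7. C6 carries a hydrogen and is bonded to N8 and C4. As drawn, C5-N2 and N8-C6 break, and N2 and N8 leave as dinitrogen. In the same step C5-N7 rises to a double bond, C6-C4 rises to a double bond, and C4-N7 drops to a single bond. The organic product is a ring of six atoms that keeps the methyl, trifluoromethyl and formyl groups.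

The forecaster argued that the very strong nitrogen-nitrogen triple bond and the gain of conjugation in the ring should make this loss strongly exothermic. It concluded that the transition state should come early. The breaking bonds were expected to be only moderately stretched at that point, and the azo unit was expected to be still short of a true triple bond. The two bridgeheads were expected to differ. The forecaster reasoned that fully substituted C5 should stabilize developing positive or radical character better than C6. It judged that C6 should get weaker help, through incipient conjugation with C4. The forecaster concluded that C5-N2 should be stretched somewhat further than N8-C6. The trifluoromethyl and formyl groups were expected to act through mild inductive withdrawal and to raise the barrier slightly. The forecaster concluded with one value for the barrier and one length for each breaking bond.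

For the energies that come next, unless something else is named, an energy here is an electronic energy at ωB97M-V/def2-TZVP on geometries from B3LYP-D3(BJ)/def2-SVP in the gas phase, and a barrier is counted from the reactant at its lowest located minimum. The energy balance of the whole step comes to a -37.0 kcal/mol reaction energy in electronic energy between the separate, relaxed molecules of the two sides at ωB97M-V/def2-TZVP//B3LYP-D3(BJ)/def2-SVP in the gas phase. For the climb, the calculation gives a barrier of 10.1 kcal/mol in electronic energy above the reactant at its lowest located minimum at ωB97M-V/def2-TZVP//B3LYP-D3(BJ)/def2-SVP in the gas phase. The blind forecast of 23.0 kcal/mol for the barrier in electronic energy above the reactant at its lowest located minimum at ωB97M-V/def2-TZVP//B3LYP-D3(BJ)/def2-SVP in the gas phase was 12.9 kcal/mol too high.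

The optimised structure at the top of the climb has a single imaginary frequency of 494i cm-1. Of the stretching of the two breaking bonds in the imaginary mode, C5-N2 makes up 45%. Next come the lengths of the two breaking bonds. The bond C5-N2 goes from a C5-N2 distance of 1.52 Å at the reactant end of the path to a C5-N2 distance of 1.80 Å at the transition state. The forecast of 2.20 Å for C5-N2 was 0.40 Å too long. At the other bridgehead, N8-C6 goes from an N8-C6 distance of 1.51 Å at the reactant end of the path to an N8-C6 distance of 1.82 Å at the transition state. The forecast of 1.98 Å for N8-C6 was 0.16 Å too long. Set side by side, C5-N2 at the transition state, 1.80 Å, and N8-C6, 1.82 Å, are about the same.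

The electronic picture comes from the bond orders, and the charges are IAO charges and the bond orders are of Wiberg's kind, in the IAO basis, at B3LYP-D3(BJ)/def2-SVP. The two breaking bonds show a C5-N2 bond order of 0.58 at the transition state and an N8-C6 bond order of 0.58. The ring shows a C5-N7 bond order of 1.23, a C6-C4 bond order of 1.22 and a C4-N7 bond order of 1.61. The departing nitrogen pair shows an N2-N8 bond order of 2.33. The course of the path comes next. Along the path the bonds change in one stage. Along the path N8-C6 and C5-N2 change together. At the transition state, N8-C6 and C5-N2 are about equally far along. C5-N2 has made 36% of its change in bond order at the transition state, and N8-C6 has made 37% of its change in bond order. On average the two breaking bonds stand at 37% of their change in bond order. The blind forecast that the transition state would be early holds: this is an early transition state.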